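`[N-:8]=[N+:1]=[O:9].CC(=O)c1ccc([C:3]#[CH:5])cc1`

On the alkyne, C3 bears the para-acetylphenyl ring and C5 bears a single hydrogen. The other partner is a chain of three atoms, with N1 in the middle, formally positive, between the formally negative N8 and the oxygen O9. The step is drawn as `[N-:8]=[N+:1]=[O:9].CC(=O)c1ccc([C:3]#[CH:5])cc1>>CC(=O)c1ccc(-[c:3]2[n:8][n:1][o:9][cH:5]2)cc1`. As drawn, from left to right, this step is a 1,3-dipolar cycloaddition of nitrous oxide to an alkyne. The new bonds N8-C3 and O9-C5 close a ring of five atoms: C3, N8, N1, O9 and C5. The acetyl group stands on the far side of the benzene ring from the alkyne.

The forecaster judged the three-atom chain to be a poor dipole. It reasoned that N8 and O9 would hold their pi electrons tightly. It also reasoned that bending the linear unit into a ring would be costly. The forecaster thought the alkyne a reluctant partner with short, stiff pi bonds. The acetyl group should draw electron density out of the alkyne and make the attack marginally harder. The forecaster judged that these costs would set the barrier. For the overall energy, the forecaster reasoned that two strong sigma bonds would replace two pi bonds and that the step would be clearly downhill. It argued that the weak nitrogen-oxygen bond and the neighbouring nitrogen-nitrogen bond would limit the stabilization of the ring.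

What follows is electronic energy at ωB97M-V/def2-TZVP on geometries from B3LYP-D3(BJ)/def2-SVP in the gas phase, with each barrier counted from the separated molecules, wherever nothing else is named. For the saddle point of this step, the calculation gives a barrier of 29.9 kcal/mol at ωB97M-V/def2-TZVP//B3LYP-D3(BJ)/def2-SVP in the gas phase, in electronic energy, above the separated molecules. The blind forecast of 30.0 kcal/mol for the barrier in electronic energy above the separated molecules at ωB97M-V/def2-TZVP//B3LYP-D3(BJ)/def2-SVP in the gas phase came out 0.1 kcal/mol too high, which counts as a hit.

The same saddle point can be quoted in other kinds of energy. With zero-point energy included, the figure is a barrier of 30.5 kcal/mol at ωB97M-V/def2-TZVP//B3LYP-D3(BJ)/def2-SVP in the gas phase, in electronic energy with zero-point energy, above the separated molecules. The enthalpy of activation is the heat content of the saddle point minus that of the separated molecules, with vibrational energy, thermal energy and the pressure-volume term included. For this quantity the calculation has a barrier of 29.9 kcal/mol at ωB97M-V/def2-TZVP//B3LYP-D3(BJ)/def2-SVP in the gas phase, in enthalpy, above the separated molecules. The next kind of energy yields a barrier of 40.5 kcal/mol at ωB97M-V/def2-TZVP//B3LYP-D3(BJ)/def2-SVP in the gas phase, in free energy (harmonic, 1 atm), above the separated molecules. The treatment of low modes then gives a barrier of 41.4 kcal/mol at ωB97M-V/def2-TZVP//B3LYP-D3(BJ)/def2-SVP in the gas phase, in free energy (low modes after Grimme, 1 atm), above the separated molecules. A change of standard state gives a barrier of 38.6 kcal/mol at ωB97M-V/def2-TZVP//B3LYP-D3(BJ)/def2-SVP in the gas phase, in free energy (harmonic, 1 M), above the separated molecules. Its counterpart with the low-mode treatment is a barrier of 39.5 kcal/mol at ωB97M-V/def2-TZVP//B3LYP-D3(BJ)/def2-SVP in the gas phase, in free energy (low modes after Grimme, 1 M), above the separated molecules.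

The method may also change while the structures stay fixed. Side by side, on the geometries optimised at B3LYP-D3(BJ)/def2-SVP, the saddle point's and those of the minima on both sides, the barrier in electronic energy above the separated molecules in the gas phase comes to 24.6 kcal/mol at B3LYP-D3(BJ)/def2-SVP, 27.2 kcal/mol at B3LYP/6-31G(d), 27.6 kcal/mol at PBE0-D3(BJ)/def2-TZVP, 29.2 kcal/mol at ωB97X-D/def2-SVP and 29.9 kcal/mol at ωB97M-V/def2-TZVP. Each of these levels can also be set against the level of the geometries. With B3LYP-D3(BJ)/def2-SVP as the reference, B3LYP/6-31G(d)//B3LYP-D3(BJ)/def2-SVP gives a barrier, counted from the separated molecules, that is 2.6 kcal/mol higher, in electronic energy in the gas phase. On the same footing, with B3LYP-D3(BJ)/def2-SVP as the reference, PBE0-D3(BJ)/def2-TZVP//B3LYP-D3(BJ)/def2-SVP gives a barrier, counted from the separated molecules, that is 3.0 kcal/mol higher, in electronic energy in the gas phase. Finally, with B3LYP-D3(BJ)/def2-SVP as the reference, ωB97X-D/def2-SVP//B3LYP-D3(BJ)/def2-SVP gives a barrier, counted from the separated molecules, that is 4.6 kcal/mol higher, in electronic energy in the gas phase.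

The step ends in the closed ring. The path shows a -42.6 kcal/mol reaction energy at ωB97M-V/def2-TZVP//B3LYP-D3(BJ)/def2-SVP in the gas phase, in electronic energy, between the minima at the two ends of the path. Its geometry level shows a -40.8 kcal/mol reaction energy at B3LYP-D3(BJ)/def2-SVP in the gas phase, in electronic energy, between the minima at the two ends of the path. The separate molecules show a -45.1 kcal/mol reaction energy at ωB97M-V/def2-TZVP//B3LYP-D3(BJ)/def2-SVP in the gas phase, in electronic energy, between the separate, relaxed molecules of the two sides. The blind forecast of -31.0 kcal/mol for the reaction energy in electronic energy between the separate, relaxed molecules of the two sides at ωB97M-V/def2-TZVP//B3LYP-D3(BJ)/def2-SVP in the gas phase came out 14.1 kcal/mol too high.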